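The bonds to be made and broken in `N#C[C:3]1=[C:5](Br)[C@H:8]2O[C@@H:9]1[CH:7]=[CH:1]2>>N#C[C:3]#[C:5]Br.o1[cH:8][cH:1][cH:7][cH:9]1` are C8-C5 and C9-C3. The step drawn here, read from left to right, is a retro-Diels-Alder loss of an alkyne from a 7-oxanorbornadiene to a furan. The reactant `N#C[C:3]1=[C:5](Br)[C@@H:8]2[CH:1]=[CH:7][C@H:9]1O2` is a bicycle: a six-membered carbon ring that holds two carbon-carbon double bonds, with one oxygen atom bridging two of its carbons. The bridging oxygen links C8 and C9, and each of these carbons carries one hydrogen. C8 is also bonded to C5 and C1, while C9 is also bonded to C3 and C7. The double bond C3-C5 bears a cyano group on C3 and a bromine atom on C5, and the double bond C1-C7 carries one hydrogen on each of its carbons. On the product side, C8-C5 and C9-C3 are gone, and no bond there joins atoms that were apart in the reactant. Two molecules stand on that side. In the alkyne `N#C[C:3]#[C:5]Br`, C3-C5 rises to a triple bond. The furan `[cH:7]1[cH:1][cH:8]o[cH:9]1` is a five-membered ring of one oxygen atom and four carbons. In this ring, C8-C1 and C7-C9 each rise to a double bond, and C1-C7 drops to a single bond. The energies are electronic, in the gas phase; the two levels differ in how the energy is computed, not in the structures: the geometries are those of B3LYP-D3(BJ)/def2-SVP; by reaction energy is meant the difference between the separate, relaxed molecules of the two sides. For this step the calculation gives a reaction energy of 17.2 kcal/mol at M06-2X/def2-TZVP and of 22.7 kcal/mol at ωB97M-V/def2-TZVP: the reaction energy shifts by +5.5 kcal/mol. Within the class, over 242 counted steps, the median shift is +4.5 kcal/mol and eight of ten fall between +3.7 kcal/mol and +5.5 kcal/mol; this step is among those counted and lies at the upper end of that span. On a further step of the class, add 4.5 kcal/mol to its reaction energy at M06-2X/def2-TZVP to estimate the one at ωB97M-V/def2-TZVP, usually to within 1.0 kcal/mol (how far that span reaches from its median); such a margin covers the move from one level to the other and says nothing of the error left at the second. On this step: 17.2 kcal/mol plus 4.5 kcal/mol gives 21.7 kcal/mol, against 22.7 kcal/mol at ωB97M-V/def2-TZVP; the difference, 1.0 kcal/mol, is inside the margin.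

How often such an estimate holds was counted on some computed cases of the class; for further cases it may hold less often.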